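Draw the step out first: `[H]/[N:4]=[N:9]/[CH:3](O)[C:2](=O)OC>>CO[C:2](=O)[NH:4]/[N:9]=[CH:3]/O`. The forecaster's first thought was that the ester carbon C2 would walk from C3 over to N4 across the nitrogen-nitrogen double bond. The forecaster pictured a four-membered transition state with C2 bridging C3 and N4 and with N9 as the fourth corner. The forecaster reasoned that a shift over such a ring would carry an intrinsic barrier because the migrating carbon could not reach both ends with good overlap. It reasoned that partial attack by the lone pair of N4 on the electrophilic ester carbon could lower the cost. The forecaster argued that the hydroxyl group and the incoming carbon-nitrogen double bond at C3 should weaken C2-C3. The forecaster expected a barrier set by the balance of these effects. It judged that the product should be the more stable isomer and that the transition state should not lean strongly toward it. The forecaster concluded that the transition state should be central. It expected C2-C3 and N4-C2 to be stretched to a like extent there, with the breaking bond slightly shorter than the forming one.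

The calculated saddle point has a single imaginary frequency of 806i cm-1, and along the path the bonds change in one stage. Now the height of the pass. Energies are given in electronic energy at M06-2X/def2-TZVP//B3LYP-D3(BJ)/def2-SVP in the gas phase, unless something else is named, and a barrier is counted from the minimum at the reactant end of the path. The climb over this ring comes out as a barrier of 57.6 kcal/mol in electronic energy above the minimum at the reactant end of the path at M06-2X/def2-TZVP//B3LYP-D3(BJ)/def2-SVP in the gas phase. The blind forecast of 33.0 kcal/mol for the barrier in electronic energy above the minimum at the reactant end of the path at M06-2X/def2-TZVP//B3LYP-D3(BJ)/def2-SVP in the gas phase lies 24.6 kcal/mol under the calculated value. For the whole shift, the calculation gives a reaction energy of -22.9 kcal/mol in electronic energy between the minima at the two ends of the path at M06-2X/def2-TZVP//B3LYP-D3(BJ)/def2-SVP in the gas phase.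

Now the geometry, and N4-C2, the new bond. The calculation has N4-C2 at 1.37 Å at the product end of the path, set against N4-C2 at 1.58 Å at the transition state. The forecast of 2.05 Å for N4-C2 is 0.47 Å longer than the calculated value. Next is C2-C3, the bond that breaks. This one runs from C2-C3 at 1.53 Å at the reactant end of the path to C2-C3 at 1.89 Å at the transition state. The forecast of 2.00 Å for C2-C3 is 0.11 Å longer than the calculated value and counts as a hit. The guess that the breaking bond would be slightly shorter than the forming one does not hold: C2-C3 is the longer of the two at the transition state. The motion across the top is shared: N4-C2 makes up 37% of the stretching of the two forming and breaking bonds in the imaginary mode, and C2-C3 makes up 63% of the stretching of the two forming and breaking bonds in the imaginary mode.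

Bond orders give a second measure of how far the shift has come, and charges are IAO charges and bond orders are Wiberg bond orders in the IAO basis, at B3LYP-D3(BJ)/def2-SVP. The two bonds that trade places show N4-C2 with a bond order of 0.74 at the transition state and C2-C3 with a bond order of 0.48. The other two bonds of the ring show C3-N9 with a bond order of 1.19 and N4-N9 with a bond order of 1.56. N4-C2 has covered 64% of the way to its product bond order, and C2-C3 has covered 48% of the way to its product bond order. On average the two forming and breaking bonds stand at 56% of their change in bond order. The blind forecast that the transition state would be central holds: the saddle point is central.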